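We start with what stands on the board before anything changes: `[H]/N=[C:2](\[NH2:9])[CH2:7][C:6](C)=[CH2:4]>>C[C:6]([CH3:4])=[CH2:7].N=[C:2]=[NH:9]`. The reactant is an amidine, one carbon carrying an imine nitrogen and an amino group, joined through a methylene to an alkene carbon that bears a methyl group and a terminal methylene. As drawn, C4-H9 forms, H9-N9 breaks and C7-C2 breaks, and the reacting atoms form a ring of six atoms at the transition state. On the far side we draw isobutene and a carbodiimide, and the product end of the path is one complex in which the product molecules lie side by side.

The IAO charges on the named atoms, at B3LYP-D3(BJ)/def2-SVP, in e, each at the reactant end of the path, at the transition state and at the product end: H9 0.26, 0.21, 0.13; N9 -0.50, -0.54, -0.45; C2 0.27, 0.29, 0.34; C7 -0.27, -0.29, -0.33; C6 0.04, 0.16, 0.05; C4 -0.32, -0.42, -0.39.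

C6 is the alkene carbon in the middle of the allyl unit, the one with the methyl group, flanked by the methylene C7 and the terminal C4; of the three places it is at the transition state that C6 is most positive: by 0.12 e against the reactant end of the path, by 0.11 e against the product end. Taken together, the named atoms bear more charge, whatever its sign, at the transition state than at either end of the path.

Again reactant end, transition state, product end of the path: the Wiberg orders (IAO basis, at B3LYP-D3(BJ)/def2-SVP) of the bonds that change: C4-H9 0.01, 0.66, 0.95; H9-N9 0.90, 0.23, 0.00; C7-C2 0.96, 0.52, 0.00; N9-C2 1.17, 1.59, 1.98; C6-C7 1.01, 1.39, 1.89; C4-C6 1.91, 1.21, 1.03.

H9 is a hydrogen of the amino group at N9, and C7-C2 is the link between the methylene and the amidine carbon; of the bonds that form or break, H9-N9, which breaks, has come furthest at the transition state, 75% of its change in bond order, and C7-C2, which breaks, least, 46%.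

The Wiberg orders of an atom's own changing bonds, summed at the reactant end of the path, then at the transition state, then at the product end: C6 (C6-C7 and C4-C6): 2.92, 2.60, 2.92, with its lowest value at the transition state. Lowest at the transition state, by 0.10 or more against both ends, in 84, neither lowest nor highest by that much in 15, highest in 1: that is how the sum of the orders of an atom's changing bonds stands in every 100 labelled carbon and hydrogen atoms, in the steps computed for this set as this one was, that have two or more such bonds and are more positive at the transition state than at either end of the path; C6 is among the 84 with the lowest sum at the transition state.

For this passage of H9 from the amino nitrogen to the terminal methylene carbon, with the amidine carbon leaving the allyl unit in the same step, the calculation gives a 61.7 kcal/mol barrier in electronic energy above the minimum at the reactant end of the path at ωB97M-V/def2-TZVP//B3LYP-D3(BJ)/def2-SVP in the gas phase.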